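`C[CH:5]=[N+:1]=[N-:4].C/[CH:7]=[CH:8]\C=O`

A methyl group sits on C5, the diazo carbon, and C5 is joined through N1 to the terminal nitrogen N4. In the alkene partner a methyl group sits on C7 and an aldehyde group on C8, and these two groups are drawn cis across the double bond. The step as drawn is `C[CH:5]=[N+:1]=[N-:4].C/[CH:7]=[CH:8]\C=O>>C[C@@H:5]1[N:1]=[N:4][C@@H:7](C)[C@H:8]1C=O`. The step drawn here, read from left to right, is a 1,3-dipolar cycloaddition of a diazo compound to an alkene. C5-C8 and N4-C7 form, so a ring of five atoms closes through C5, N1, N4, C7 and C8. C5-N1 drops to a single bond, and C8-C7 drops to a single bond.

From these structures the forecaster reasoned that trading two weak pi bonds for two sigma bonds would make the step downhill. It thought that three substituents on adjacent ring carbons would trim the energy released a little. The forecaster reasoned that the aldehyde would make C7 the electron-poor site and that the better match would send C5 to C7. The path drawn here would then lack the strongest frontier-orbital stabilization, and that should raise the barrier. The forecaster also expected the methyl group on C7 to raise the barrier. The methyl group on C5 was thought to help a little through the donor ability of the dipole. The cis geometry of the alkene was thought to reduce the climb slightly. The forecaster concluded with one figure for the barrier and one for the reaction energy.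

The setting, unless another is named: electronic energy, ωB97M-V/def2-TZVP//B3LYP-D3(BJ)/def2-SVP, the gas phase, with a barrier measured from the separated molecules. The calculation places the saddle point at a 9.9 kcal/mol barrier in electronic energy above the separated molecules at ωB97M-V/def2-TZVP//B3LYP-D3(BJ)/def2-SVP in the gas phase. The blind forecast of 16.0 kcal/mol for the barrier in electronic energy above the separated molecules at ωB97M-V/def2-TZVP//B3LYP-D3(BJ)/def2-SVP in the gas phase came out 6.1 kcal/mol too high.

Zero-point energy comes in next, and the saddle point then stands at an 11.7 kcal/mol barrier in electronic energy with zero-point energy above the separated molecules at ωB97M-V/def2-TZVP//B3LYP-D3(BJ)/def2-SVP in the gas phase. The barrier, counted from the separated molecules, rises by 1.8 kcal/mol when electronic energy with zero-point energy takes the place of electronic energy at B3LYP-D3(BJ)/def2-SVP in the gas phase. The enthalpy of activation is the enthalpy difference between the saddle point and the separated molecules, which adds zero-point energy, thermal energy and a pressure-volume term to the electronic energy. For this kind of energy the calculation yields a 10.7 kcal/mol barrier in enthalpy above the separated molecules at ωB97M-V/def2-TZVP//B3LYP-D3(BJ)/def2-SVP in the gas phase. The barrier, counted from the separated molecules, moves by 0.8 kcal/mol when enthalpy takes the place of electronic energy at B3LYP-D3(BJ)/def2-SVP in the gas phase: the two values count as about the same. Free energy comes next, with a 24.9 kcal/mol barrier in free energy (harmonic, 1 atm) above the separated molecules at ωB97M-V/def2-TZVP//B3LYP-D3(BJ)/def2-SVP in the gas phase. The barrier, counted from the separated molecules, rises by 15.0 kcal/mol when free energy (harmonic, 1 atm) takes the place of electronic energy at B3LYP-D3(BJ)/def2-SVP in the gas phase. The treatment of the low modes brings a 24.9 kcal/mol barrier in free energy (low modes after Grimme, 1 atm) above the separated molecules at ωB97M-V/def2-TZVP//B3LYP-D3(BJ)/def2-SVP in the gas phase. The standard state is the remaining choice, and there the saddle point stands at a 23.0 kcal/mol barrier in free energy (low modes after Grimme, 1 M) above the separated molecules at ωB97M-V/def2-TZVP//B3LYP-D3(BJ)/def2-SVP in the gas phase. The barrier, counted from the separated molecules, rises by 13.1 kcal/mol when free energy (low modes after Grimme, 1 M) takes the place of electronic energy at B3LYP-D3(BJ)/def2-SVP in the gas phase.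

The step ends with a -34.0 kcal/mol reaction energy in electronic energy between the minima at the two ends of the path at ωB97M-V/def2-TZVP//B3LYP-D3(BJ)/def2-SVP in the gas phase. The path also has a -24.6 kcal/mol reaction energy in electronic energy between the minima at the two ends of the path at B3LYP-D3(BJ)/def2-SVP in the gas phase. The two sides show a -39.9 kcal/mol reaction energy in electronic energy between the separate, relaxed molecules of the two sides at ωB97M-V/def2-TZVP//B3LYP-D3(BJ)/def2-SVP in the gas phase. The blind forecast of -40.0 kcal/mol for the reaction energy in electronic energy between the separate, relaxed molecules of the two sides at ωB97M-V/def2-TZVP//B3LYP-D3(BJ)/def2-SVP in the gas phase came out 0.1 kcal/mol too low, which counts as a hit.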